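We start with what is drawn: `[N-:6]=[N+:5]=[O:4].CC(C)(C)[C:8]1=[CH:1]CCC1>>CC(C)(C)[C@:8]12CCC[C@H:1]1[N:6]=[N:5][O:4]2`. A tert-butyl group sits directly on C8, and C1 carries one hydrogen; the double bond C8-C1 lies inside a five-membered carbocycle. Nitrous oxide brings O4 at one end, N5 in the middle and N6 at the other end. In the drawn product O4-C8 forms, N6-C1 forms, and C8-C1 and O4-N5 each drop to a single bond. The atoms O4, N5, N6, C1 and C8 now make up a second five-membered ring. As drawn, from left to right, this step is a 1,3-dipolar cycloaddition of nitrous oxide to an alkene.

What should we make of this from the structures alone? The forecaster reasoned that nitrous oxide is a poor dipole that needs a large distortion before bonding begins. It thought the alkyl groups on the alkene should help somewhat. The forecaster argued that the tert-butyl group on C8 would hinder the incoming oxygen. It concluded that the barrier would sit a little above that of a simple alkene. The forecaster expected a downhill step because two pi bonds would give way to two sigma bonds. It reasoned that the weakly bound fused ring and the new quaternary carbon would take back part of that gain.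

Let us put energies on the board. Unless something else is named, an energy here is an electronic energy at ωB97M-V/def2-TZVP on geometries from B3LYP-D3(BJ)/def2-SVP in the gas phase and a barrier is counted from the separated molecules. The calculation finds a 25.3 kcal/mol barrier at ωB97M-V/def2-TZVP//B3LYP-D3(BJ)/def2-SVP in the gas phase, in electronic energy, above the separated molecules. On the height of this saddle point, the blind forecast of 29.0 kcal/mol for the barrier in electronic energy above the separated molecules at ωB97M-V/def2-TZVP//B3LYP-D3(BJ)/def2-SVP in the gas phase turned out 3.7 kcal/mol too high.

Now we walk through the kinds of energy. Zero-point energy is our next stop, and there we write a 26.1 kcal/mol barrier at ωB97M-V/def2-TZVP//B3LYP-D3(BJ)/def2-SVP in the gas phase, in electronic energy with zero-point energy, above the separated molecules. The enthalpy of activation is the heat content of the saddle point minus that of the starting molecules, with zero-point and thermal motion counted in. For our step that entry is a 25.3 kcal/mol barrier at ωB97M-V/def2-TZVP//B3LYP-D3(BJ)/def2-SVP in the gas phase, in enthalpy, above the separated molecules. Free energy comes next, and we note a 37.8 kcal/mol barrier at ωB97M-V/def2-TZVP//B3LYP-D3(BJ)/def2-SVP in the gas phase, in free energy (harmonic, 1 atm), above the separated molecules. Treating the low modes separately, we have a 37.8 kcal/mol barrier at ωB97M-V/def2-TZVP//B3LYP-D3(BJ)/def2-SVP in the gas phase, in free energy (low modes after Grimme, 1 atm), above the separated molecules. The other standard state gives us a 35.9 kcal/mol barrier at ωB97M-V/def2-TZVP//B3LYP-D3(BJ)/def2-SVP in the gas phase, in free energy (harmonic, 1 M), above the separated molecules. With both changes in place we arrive at a 35.9 kcal/mol barrier at ωB97M-V/def2-TZVP//B3LYP-D3(BJ)/def2-SVP in the gas phase, in free energy (low modes after Grimme, 1 M), above the separated molecules.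

So far every count starts at the separated molecules. What happens if we start from the complex of the two partners instead? Here the calculation has a 28.6 kcal/mol barrier at ωB97M-V/def2-TZVP//B3LYP-D3(BJ)/def2-SVP in the gas phase, in electronic energy, above the complex of the two partners. The same zero in free energy carries a 32.6 kcal/mol barrier at ωB97M-V/def2-TZVP//B3LYP-D3(BJ)/def2-SVP in the gas phase, in free energy (harmonic, 1 atm), above the complex of the two partners. Counted from the complex of the two partners the barrier in electronic energy at B3LYP-D3(BJ)/def2-SVP in the gas phase is 5.0 kcal/mol higher than counted from the separated molecules. One caution: in a basis of this size each partner borrows the other's basis functions once the two are close, which lowers the complex and the transition state by a few kcal/mol against the separated molecules (basis-set superposition).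

Where does the step lead? The two sides show a -18.2 kcal/mol reaction energy at ωB97M-V/def2-TZVP//B3LYP-D3(BJ)/def2-SVP in the gas phase, in electronic energy, between the separate, relaxed molecules of the two sides. The blind forecast of -16.0 kcal/mol for the reaction energy in electronic energy between the separate, relaxed molecules of the two sides at ωB97M-V/def2-TZVP//B3LYP-D3(BJ)/def2-SVP in the gas phase turned out 2.2 kcal/mol too high. The path has a -14.8 kcal/mol reaction energy at ωB97M-V/def2-TZVP//B3LYP-D3(BJ)/def2-SVP in the gas phase, in electronic energy, between the minima at the two ends of the path. The geometry level gives a -8.3 kcal/mol reaction energy at B3LYP-D3(BJ)/def2-SVP in the gas phase, in electronic energy, between the minima at the two ends of the path.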